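The ring of atoms in which the bonds change has four members at the saddle point of the step `O[C@H]1C[C@@H:5]([OH:9])C1>>[H][H].OC1C[C:5](=[O:9])C1`: C5, O9, H9 and H5. A hydrogen-hydrogen bond forms, a carbon-hydrogen bond breaks, a hydrogen-oxygen bond breaks and a carbon-oxygen single bond becomes a double bond: this step and the other members of its class, steps that start from one molecule, taken from two public data sets and computed anew, share this pattern of bonds. Of a structure only the changing bonds, and which of them have an atom in common, decide on membership; 9 non-hydrogen atoms is the largest member's size.

What is the starting molecule? It is a cyclobutane diol, `O[C@H]1C[C@@H:5]([OH:9])C1`: four carbons in a ring, with a hydroxyl group on each of two opposite carbons and a methylene carbon on either side between them. One of the hydroxyl-bearing carbons is C5, which bears H5 and the oxygen O9; O9 in turn bears H9. The other hydroxyl-bearing carbon stands across the ring from C5 and has no label.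

Which bonds change, and between which atoms? C5-H5 breaks at the carbon, and O9-H9 breaks at the oxygen. H9-H5 forms between the two hydrogens of those bonds. O9-C5 rises to a double bond. H5 and H9 stand on neighbouring atoms of one molecule, and no second molecule takes part.

What comes out? Two products: dihydrogen, `[H][H]`, and a hydroxycyclobutanone, `[O:9]=[C:5]1CC(O)C1`. New in the ring compound is the carbonyl group: C5 now bears O9 by a double bond, its two methylene neighbours and no hydrogen, and O9 bears C5 alone. The reactant is drawn with two stereocentres, the ring product with none.

B3LYP-D3(BJ)/def2-SVP for energies, geometries and harmonic frequencies alike, an ideal gas at 298.15 K and 1 atm; in this class one molecule passes through the saddle point, and barriers count from the minimum at the reactant end of the path. A Gibbs free energy of activation adds to the electronic barrier the changes in zero-point energy, thermal enthalpy and, times minus the temperature, entropy. This step's barrier goes from 85.8 kcal/mol in electronic energy to 79.9 kcal/mol in free energy: by -5.9 kcal/mol. Over 102 counted steps of the class: a median correction of -5.9 kcal/mol, -6.9 kcal/mol to -5.4 kcal/mol for four in five; this step's correction lies inside that range. The rule to carry over: electronic barrier less 5.9 kcal/mol gives the barrier in free energy, within 1.0 kcal/mol for at least four in five counted steps. For this step the median correction gives 79.9 kcal/mol, the computed barrier 79.9 kcal/mol: a gap of 0.0 kcal/mol, inside the margin.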